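Look at the two molecules before anything else. The first is `C[N-:7][N+:9]#[C:5]C(F)(F)F`: a chain of three reacting atoms, N7, N9 and C5, with a methyl group on N7 and a trifluoromethyl group on C5. N7 is drawn with a negative formal charge and N9 with a positive one. The second is `CO[CH:1]=[CH2:2]`, an alkene whose C1 bears a methoxy group while C2 is a plain methylene end. What has to happen to reach `CO[C@@H:1]1[N:7](C)[N:9]=[C:5](C(F)(F)F)[CH2:2]1`? C5-C2 forms and N7-C1 forms, and a ring of five atoms closes.

How high should the climb be? The forecaster reasoned that the trifluoromethyl group pulls electron density away from C5, and that the methyl group leaves N7 as the nucleophilic end. It reasoned that the methoxy group pushes density onto C2, so that the polarities of the two partners would suit each other. The forecaster thought that this kind of dipole is reactive by nature and would therefore meet a low barrier. For the reaction energy, the forecaster argued that two new sigma bonds replace two pi bonds, and it expected a high-energy dipole to release a great deal on closing.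

Now you need a convention: the level is ωB97M-V/def2-TZVP//B3LYP-D3(BJ)/def2-SVP in the gas phase and the energies are given in electronic energy, unless something else is named; a barrier is counted from the separated molecules. On those terms you get a barrier of 5.6 kcal/mol in electronic energy above the separated molecules at ωB97M-V/def2-TZVP//B3LYP-D3(BJ)/def2-SVP in the gas phase. As to that height, the blind forecast of 8.0 kcal/mol for the barrier in electronic energy above the separated molecules at ωB97M-V/def2-TZVP//B3LYP-D3(BJ)/def2-SVP in the gas phase lies 2.4 kcal/mol over the calculated value. The product side comes with a -75.1 kcal/mol reaction energy in electronic energy between the separate, relaxed molecules of the two sides at ωB97M-V/def2-TZVP//B3LYP-D3(BJ)/def2-SVP in the gas phase. The blind forecast of -50.0 kcal/mol for the reaction energy in electronic energy between the separate, relaxed molecules of the two sides at ωB97M-V/def2-TZVP//B3LYP-D3(BJ)/def2-SVP in the gas phase lies 25.1 kcal/mol over the calculated value.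

Is that one barrier the only number you may quote for this saddle point? Let us change the kind of energy. Zero-point energy is the vibrational energy that a molecule keeps even in its lowest state. With it included, the same saddle point shows a barrier of 6.4 kcal/mol in electronic energy with zero-point energy above the separated molecules at ωB97M-V/def2-TZVP//B3LYP-D3(BJ)/def2-SVP in the gas phase. The enthalpy version is a barrier of 6.0 kcal/mol in enthalpy above the separated molecules at ωB97M-V/def2-TZVP//B3LYP-D3(BJ)/def2-SVP in the gas phase. Next comes a barrier of 19.5 kcal/mol in free energy (harmonic, 1 atm) above the separated molecules at ωB97M-V/def2-TZVP//B3LYP-D3(BJ)/def2-SVP in the gas phase. Treat the low modes differently and you have a barrier of 19.7 kcal/mol in free energy (low modes after Grimme, 1 atm) above the separated molecules at ωB97M-V/def2-TZVP//B3LYP-D3(BJ)/def2-SVP in the gas phase. Change the standard state as well and you read a barrier of 17.8 kcal/mol in free energy (low modes after Grimme, 1 M) above the separated molecules at ωB97M-V/def2-TZVP//B3LYP-D3(BJ)/def2-SVP in the gas phase.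

What do other levels say on the same geometries? Side by side, keeping the structures of the saddle point and of the minima on both sides as B3LYP-D3(BJ)/def2-SVP gave them, the barrier in electronic energy above the separated molecules in the gas phase is -0.1 kcal/mol at B3LYP-D3(BJ)/def2-SVP, 4.4 kcal/mol at M06-2X/6-311+G(d,p), 7.0 kcal/mol at M06-2X/def2-TZVP and 5.6 kcal/mol at ωB97M-V/def2-TZVP. Measured against the geometry's own level, going from B3LYP-D3(BJ)/def2-SVP to M06-2X/6-311+G(d,p)//B3LYP-D3(BJ)/def2-SVP, in electronic energy in the gas phase, raises the barrier, counted from the separated molecules, by 4.5 kcal/mol. Likewise, going from B3LYP-D3(BJ)/def2-SVP to M06-2X/def2-TZVP//B3LYP-D3(BJ)/def2-SVP, in electronic energy in the gas phase, raises the barrier, counted from the separated molecules, by 7.1 kcal/mol.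

And the medium? For one model of acetonitrile, going from the gas phase to a conductor-like polarizable continuum model of acetonitrile at B3LYP-D3(BJ)/def2-SVP, in electronic energy, raises the barrier, counted from the separated molecules, by 1.8 kcal/mol. For the other, going from the gas phase to the SMD (solvation model based on density) continuum model of acetonitrile at B3LYP-D3(BJ)/def2-SVP, in electronic energy, raises the barrier, counted from the separated molecules, by 1.2 kcal/mol. Finally, going from the gas phase to the SMD (solvation model based on density) continuum model of toluene at B3LYP-D3(BJ)/def2-SVP, in electronic energy, moves the barrier, counted from the separated molecules, by 0.6 kcal/mol, which counts as about the same.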